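`C[C:8]([CH:7]=[CH2:9])=[CH2:3].O=C1OC[CH:2]=[CH:4]1`

Six atoms carry this step, and I trace them round: C9, C7, C8, C3, C2, C4, and back to C9. At the saddle point the reacting atoms form that ring of six, and its shape is exo.

I take the molecules one at a time. The diene is `C[C:8]([CH:7]=[CH2:9])=[CH2:3]`. Its methyl group stands on C8. Its two methylene ends are C9 and C3. The other molecule is `O=C1OC[CH:2]=[CH:4]1`, a lactone with a ring double bond, C4-C2. C4 is the carbon next to the carbonyl group.

Now the bonds. C9-C4 forms. C3-C2 forms. C9-C7 drops to a single bond. C8-C3 drops to a single bond. C4-C2 drops to a single bond. C7-C8 rises to a double bond. That gives `C[C:8]1=[CH:7][CH2:9][C@H:4]2C(=O)OC[C@H:2]2[CH2:3]1`, a cyclohexene that shares the C4-C2 edge with the lactone ring.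

The saddle point and the minima on both sides were optimised at B3LYP-D3(BJ)/def2-SVP. The other levels are single points on those geometries. I fix the convention before any energy: barriers are counted from the separated molecules; unless something else is named they are given in electronic energy, in the gas phase, at B3LYP-D3(BJ)/def2-SVP.

What is open? How much of the barrier at the geometry's own level is the dispersion term? What does going to another level do to the number? And how high is the barrier at each level?

The dispersion term comes first. In the calculation, at B3LYP-D3(BJ)/def2-SVP, in electronic energy, the D3(BJ) dispersion term lowers the barrier, counted from the separated molecules, by 9.1 kcal/mol.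

Next, the change of level. Here going from B3LYP-D3(BJ)/def2-SVP to M06-2X/def2-TZVP//B3LYP-D3(BJ)/def2-SVP, in electronic energy in the gas phase, raises the barrier, counted from the separated molecules, by 6.0 kcal/mol.

Now the barriers themselves, level by level. For this saddle point, on the geometries optimised at B3LYP-D3(BJ)/def2-SVP, the saddle point's and those of the minima on both sides, the barrier in electronic energy above the separated molecules in the gas phase comes to 14.7 kcal/mol at B3LYP-D3(BJ)/def2-SVP, 23.8 kcal/mol at B3LYP/def2-SVP and 20.7 kcal/mol at M06-2X/def2-TZVP.

What remains is the reaction energy, in the same order of levels. At the geometry's own level I find a reaction energy in electronic energy between the separate, relaxed molecules of the two sides at B3LYP-D3(BJ)/def2-SVP in the gas phase that comes to -44.6 kcal/mol. The single points with the dispersion term left out yield a reaction energy in electronic energy between the separate, relaxed molecules of the two sides at B3LYP/def2-SVP//B3LYP-D3(BJ)/def2-SVP in the gas phase that comes to -36.9 kcal/mol. The third level closes the list with a reaction energy in electronic energy between the separate, relaxed molecules of the two sides at M06-2X/def2-TZVP//B3LYP-D3(BJ)/def2-SVP in the gas phase that comes to -41.8 kcal/mol.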